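`CC(C)C[C@@:7]1(C)[CH:5]=[CH:8][O:3]1>>CC(C)C/[C:7](C)=[CH:5]/[CH:8]=[O:3]`

`CC(C)(C)[C@:7]1(C)[CH:5]=[CH:8][O:3]1>>CC(C)(C)/[C:7](C)=[CH:5]/[CH:8]=[O:3]`

The two reactions drawn here belong to one class: read from left to right, each is a four-electron ring opening of a 2H-oxete.

Shared by the isobutyl member and the tert-butyl member: a four-membered ring holding one oxygen and one carbon-carbon double bond. Ring atoms in order are O3, C7, C5 and C8, with C8-C5 as the drawn double bond. C7 is the saturated ring carbon, and it carries a methyl group in both. The bond changes are common to both as well. O3-C7 breaks, O3-C8 rises to a double bond, C5-C7 rises to a double bond, and C8-C5 drops to a single bond. The one difference is the other group on C7: isobutyl, joined through its methylene carbon, in the isobutyl member; tert-butyl, joined through its quaternary carbon, in the tert-butyl member. That puts the changed group directly on an atom that loses a bond. Note for later: each product is an open chain with an aldehyde at C8, and C7 still holds its methyl and the varied group.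

The kind of energy and the medium stay the same throughout: electronic energy, in the gas phase; both levels use one set of geometries, optimised at B3LYP-D3(BJ)/def2-SVP; either member's barrier starts from the reactant at its lowest located minimum; gaps of 1.0 kcal/mol or less are left uncalled.

At B3LYP-D3(BJ)/def2-SVP one finds a barrier of 22.2 kcal/mol for the isobutyl member and of 23.9 kcal/mol for the tert-butyl member; between the two lies a gap of 1.7 kcal/mol, the isobutyl member being the lower.

For the isobutyl member the barrier at ωB97M-V/def2-TZVP is 26.2 kcal/mol, for the tert-butyl member it is 27.5 kcal/mol, a gap of 1.3 kcal/mol with the isobutyl member as the lower.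

The barriers move by +4.0 kcal/mol for the isobutyl member and by +3.6 kcal/mol for the tert-butyl member between B3LYP-D3(BJ)/def2-SVP and ωB97M-V/def2-TZVP: the gap (the tert-butyl member's barrier less the isobutyl member's) goes from +1.7 kcal/mol to +1.3 kcal/mol and so moves by 0.4 kcal/mol.

Among 368 counted pairs that 264 reactions of the class form, by size, the median move is 3.5 kcal/mol for a barrier and 0.3 kcal/mol for a gap, and eight gaps of ten move by 1.5 kcal/mol or less; 296 of the pairs have a gap that is called at B3LYP-D3(BJ)/def2-SVP: at ωB97M-V/def2-TZVP the order is kept in 279 of these, turned round in none and too close to call in 17; the count takes in this pair too.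

Turning to a further pair of the class, the gap at ωB97M-V/def2-TZVP is usually found within 1.5 kcal/mol of the gap at B3LYP-D3(BJ)/def2-SVP; a single barrier is another matter: its median move, 3.5 kcal/mol, is at least twice the gap's, 0.3 kcal/mol; none of these numbers says how accurate either level is.

This pair's gap moves by 0.4 kcal/mol, within the allowance of 1.5 kcal/mol; the order of the two holds, with the isobutyl member the lower at B3LYP-D3(BJ)/def2-SVP as at ωB97M-V/def2-TZVP.

How often such an estimate holds was counted on some computed cases of the class; for further cases it may hold less often.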